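`COC(=O)[C:8](S(C)(=O)=O)=[N+:2]=[N-:4].N#C[C:9]#[C:3]C#N`

Start with the diazo carbon, C8. Besides the diazo unit it carries two groups: a methyl ester and a methylsulfonyl group. The ester carbon and the sulfur both hang directly on C8, and C8 has no hydrogen on it. Its neighbour N2 is the middle nitrogen of the diazo unit, and N4 is the end nitrogen. The other partner is a small, symmetrical molecule: two carbons, C9 and C3, joined by a triple bond, with one cyano group on each. Each of those two carbons has the triple bond on one side and a cyano group on the other, and that is all. The reaction as drawn is `COC(=O)[C:8](S(C)(=O)=O)=[N+:2]=[N-:4].N#C[C:9]#[C:3]C#N>>COC(=O)[C@@:8]1(S(C)(=O)=O)[N:2]=[N:4][C:3](C#N)=[C:9]1C#N`.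

As drawn, from left to right, this step is a 1,3-dipolar cycloaddition of a diazo compound to an alkyne.

Now read the right-hand side. C8 ends up bonded to C9, and N4 ends up bonded to C3. The product holds a five-membered ring. The ring runs through C8, N2, N4, C3 and C9. C8-C9 and N4-C3 are the two new bonds. C8 now has four neighbours: the ester carbon, the sulfur, N2 and C9. C9-C3 is drawn triple on the left and double on the right, and C9 and C3 each keep their cyano group. C8-N2 is drawn double on the left and single on the right. N2-N4 is drawn double on both sides.

Numbers need a footing. Unless something else is named, an energy here is an electronic energy at B3LYP-D3(BJ)/def2-SVP in the gas phase, and a barrier is counted from the complex of the two partners. Further, by bond order is meant the Wiberg bond order in the IAO basis, by charge the IAO charge.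

The two gaps to watch are C8 to C9 and N4 to C3. On the computed path, 3% into the stretch of the path in which the bonds change, the electronic energy at B3LYP-D3(BJ)/def2-SVP in the gas phase stands at 13.4 kcal/mol above the complex of the two partners; C8-C9 is 2.60 Å long (bond order 0.07), N4-C3 is 2.66 Å long (0.05).

Where does the transition state lie on this path? The transition state comes at 39% of the stretch of the path in which the bonds change.

How far have the two forming bonds come by then? The two forming bonds have made 28% of their change in bond order at the transition state, on average: by that measure (under 40% early, over 60% late) it is early; where it lies on the way, in per cent of the stretch, is another measure. Along the path the bonds change in one stage.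

How high is the pass that the step has to cross? In the calculation the step faces a barrier in electronic energy above the complex of the two partners at B3LYP-D3(BJ)/def2-SVP in the gas phase that comes to 21.7 kcal/mol, with a barrier in electronic energy above the complex of the two partners at ωB97M-V/def2-TZVP//B3LYP-D3(BJ)/def2-SVP in the gas phase that comes to 22.9 kcal/mol right beside it.

Back to C8 and C9, and to N4 and C3. Then, in the calculation, 75% into the stretch of the path in which the bonds change, the electronic energy at B3LYP-D3(BJ)/def2-SVP in the gas phase stands at 0.2 kcal/mol below the complex of the two partners; C8-C9 is 1.69 Å long (bond order 0.86), N4-C3 is 1.85 Å long (0.72).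

At 75% of that stretch the path is not yet at its end: the energy there lies 32.5 kcal/mol above the minimum at the product end of the path. The step has a reaction energy of -32.7 kcal/mol in electronic energy between the minima at the two ends of the path at B3LYP-D3(BJ)/def2-SVP in the gas phase.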